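Which bonds have to be made and broken, between which labelled atoms, in `C1CC1[C:1]([CH:8]=[C:6]=[O:3])=[O:7].C[C:5](C(F)(F)F)=[O:9]>>C[C@:5]1(C(F)(F)F)[O:7][C:1](C2CC2)=[CH:8][C:6](=[O:3])[O:9]1`?

As drawn, from left to right, this step is a [4+2] cycloaddition of an alpha-oxoketene with a carbonyl compound to a 1,3-dioxin-4-one.

Two bonds form, O7-C5 and C6-O9, and each joins an atom of one molecule to an atom of the other. No pair of bonded atoms comes apart in this step; what is lost are double bonds. The left side holds two molecules. The first, `[O:3]=[C:6]=[CH:8][C:1](=[O:7])C1CC1`, has a cyclopropyl group on its ketone carbon C1, whose double bond goes to O7; C1 is joined to C8, and C8 is double-bonded to the ketene carbon C6, which also carries O3. The second, `C[C:5](=[O:9])C(F)(F)F`, is a ketone whose carbonyl carbon C5 bears a methyl group and a trifluoromethyl group and is double-bonded to O9. The right side holds one molecule, `C[C@@:5]1(C(F)(F)F)[O:9][C:6](=[O:3])[CH:8]=[C:1](C2CC2)[O:7]1`, with a six-membered ring. O7-C1 drops to a single bond, C5-O9 drops to a single bond, and C8-C6 drops to a single bond, while C1-C8 rises to a double bond. C6 now bears O9 beside its carbonyl oxygen O3, which gives the ring an ester group. C1, which keeps the cyclopropyl group, is now a carbon of the ring's carbon-carbon double bond and is bonded to O7 by a single bond. C5 now bears four different groups and is drawn with one defined configuration, a stereocentre that neither molecule of the left side has.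

The level is B3LYP-D3(BJ)/def2-SVP in the gas phase, for geometries and harmonic frequencies too; in this class two molecules become one; a reaction energy here is the product side's energy less the reactant side's, taken between the separate, relaxed molecules of the two sides.

For this step the calculation gives a reaction energy of -32.8 kcal/mol in electronic energy and of -28.3 kcal/mol with zero-point energy: its correction is +4.5 kcal/mol.

Zero-point energy is what vibrations hold even at absolute zero; where two molecules join, part of their translation and rotation turns into new vibrations, which add to the product side's zero-point energy.

Over all 22,029 computed steps in which two molecules become one, whatever their class, none larger than 28 non-hydrogen atoms, around a median of +4.5 kcal/mol, four in five of the corrections lie from +3.4 kcal/mol to +5.6 kcal/mol; for a step whose class is not counted, that gives: electronic reaction energy plus 4.5 kcal/mol, margin 1.1 kcal/mol. That margin comes from the classes counted, most of them cycloadditions, and holds less often outside them.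

In this class by itself 473 steps are counted: a median correction of +5.1 kcal/mol, with four in five from +4.4 kcal/mol to +6.4 kcal/mol; this step's own correction lies inside that range.

On a further step of the class the estimate of the reaction energy with zero-point energy is its electronic reaction energy plus 5.1 kcal/mol, give or take 1.3 kcal/mol, that range's farthest reach from its median; what the margin covers is the correction's spread, not the error of a reaction energy.

On this step the rule by the count of molecules gives -28.3 kcal/mol, which is the computed value to the tenth.

With the class's median instead, -32.8 kcal/mol plus 5.1 kcal/mol makes -27.7 kcal/mol, 0.6 kcal/mol away from the computed -28.3 kcal/mol, inside the class's margin of 1.3 kcal/mol; of the two the rule by the count of molecules lands nearer.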